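`C[C:7](C)=[CH2:10].N#Cc1cccc([C:6](=[O:9])[O:8][OH:3])c1`

What is drawn comes first, and it can be trusted. The alkene `[CH2:10]=[C:7](C)C` carries two methyl groups on C7, while its methylene end, C10, carries only hydrogens. In `[CH2:10]=[C:7](C)C(F)(F)F` one of those methyl groups is replaced by a trifluoromethyl group. The change therefore sits directly on C7, an atom that forms a new bond to O3. The other partner, `N#Cc1cccc(C(=O)OO)c1`, is the same in both reactions. For the methyl member the reaction is `C[C:7](C)=[CH2:10].N#Cc1cccc([C:6](=[O:9])[O:8][OH:3])c1>>C[C:7]1(C)[CH2:10][O:3]1.N#Cc1cccc([C:6]([OH:9])=[O:8])c1`. C10-O3 and C7-O3 form, O3-O8 and O3-H3 break, H3-O9 forms, and the products are the epoxide `CC1(C)CO1` and the acid `N#Cc1cccc(C(=O)O)c1`.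

What would one guess from these structures alone? The forecaster reasoned that the alkene would act as the nucleophile toward the peracid. Methyl groups on C7 should push electron density into the double bond. A trifluoromethyl group on C7 should pull density out of that bond and should destabilize positive charge building there. The forecaster expected the methyl member to have the lower barrier, and it guessed a definite size for the gap.

Energies are given in electronic energy at ωB97M-V/def2-TZVP//B3LYP-D3(BJ)/def2-SVP in the gas phase and a barrier is counted from the separated molecules, unless something else is named. The blind forecast that the methyl member would have the lower barrier holds: the barrier in electronic energy above the separated molecules at ωB97M-V/def2-TZVP//B3LYP-D3(BJ)/def2-SVP in the gas phase for the methyl member, 18.4 kcal/mol, is lower than that for the trifluoromethyl member, 24.3 kcal/mol. On the size of the gap, the blind forecast of 4.5 kcal/mol for the gap by which the methyl member would lie below the other, both barriers taken in electronic energy above the separated molecules at ωB97M-V/def2-TZVP//B3LYP-D3(BJ)/def2-SVP in the gas phase, came out 1.4 kcal/mol too small, which counts as a hit. Set side by side in the calculation, the barrier in electronic energy above the separated molecules at ωB97M-V/def2-TZVP//B3LYP-D3(BJ)/def2-SVP in the gas phase of the trifluoromethyl member lies 5.9 kcal/mol above that of the methyl member.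

A gap in barriers says nothing yet about the bonds, so what has to be known next is where each bond stands. For those bonds, bond orders are Wiberg bond orders in the IAO basis, at B3LYP-D3(BJ)/def2-SVP. The trifluoromethyl group stands on C7. The bond to ask about now is C7-O3. The share of its change in bond order that C7-O3 has made at the transition state of the trifluoromethyl member, 33%, is larger than that at the transition state of the methyl member, 25%. And its partner bond, C10-O3, in the trifluoromethyl member? At the transition state of the trifluoromethyl member, C10-O3 and C7-O3 are about equally far along.

What of the bond to the migrating hydrogen? The share of its change in bond order that O3-H3 has made at the transition state of the trifluoromethyl member, 13%, is larger than that at the transition state of the methyl member, 7%. Set against the other bonds of its own member, at the transition state of the methyl member, C7-O3 is further along than O3-H3. In the other member, at the transition state of the trifluoromethyl member, C7-O3 is further along than O3-H3. The new bond to that hydrogen needs the same check. At the transition state of the methyl member, H3-O9 is less advanced than C10-O3, and C10-O3 is further along than H3-O9 at the transition state of the trifluoromethyl member. Then the peroxide bond: at the transition state of the methyl member, H3-O9 is less advanced than O3-O8, and at the transition state of the trifluoromethyl member, H3-O9 is less advanced than O3-O8.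

Which measures remain to be compared? The two members are about the same in the mean share of their change in bond order that the several forming and breaking bonds have made, the share of its change in bond order that C10-O3 has made, the share of its change in bond order that H3-O9 has made and the share of its change in bond order that O3-O8 has made, all at the transition state. How evenly do the bonds change? The calculation finds a synchronicity of 0.70 at the transition state of the methyl member, alongside a synchronicity of 0.75 at the transition state of the trifluoromethyl member. And where on the path does the saddle point stand? The transition state is early in both members.

Where does the step end? The reaction energy in electronic energy between the separate, relaxed molecules of the two sides at ωB97M-V/def2-TZVP//B3LYP-D3(BJ)/def2-SVP in the gas phase for the trifluoromethyl member, -51.2 kcal/mol, is higher than that for the methyl member, -52.6 kcal/mol.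

One doubt is left: how far does the contrast in barriers hang on the level of theory? The barrier in electronic energy above the separated molecules at B3LYP-D3(BJ)/def2-SVP in the gas phase for the trifluoromethyl member, 13.3 kcal/mol, is higher than that for the methyl member, 8.1 kcal/mol.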